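Notes to self on this step, as drawn: `C(=C\[CH:3]=[CH:6]\C(NC1[C@H]([C@@H]2O[C@@H]2[C@](C=1)(O)CCC(=O)N)O)=O)/C(C)C.[cH:4]1o[cH:8][cH:7][cH:9]1>>C(=C\[C@@H:3]1[C@@H:8]2O[C@@H:4]([CH:9]=[CH:7]2)[C@H:6]1C(=O)NC1[C@@H](O)[C@H]2[C@H](O2)[C@](C=1)(O)CCC(N)=O)/C(C)C`. C6 carries the amide carbonyl, and C3 carries an alkenyl chain ending in an isopropyl group. Each of the two atoms also has one hydrogen. The amide nitrogen is bonded to a six-membered carbon ring bearing an epoxide, two hydroxyl groups and a side chain ending in a second amide group. On the furan, C8 and C4 are the two carbons bonded to the ring oxygen, and each has one hydrogen.

Two new bonds, C3-C8 and C6-C4, form. C3-C6 falls to a single bond, and C7-C9 turns into a double bond. In the product, the furan oxygen bridges C8 and C4.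

As drawn, the step is a Diels-Alder reaction.

Open questions for the saddle point: which new bond is the shorter one there? What are the bond orders of the new bonds and of the drawn double bonds? Which partner gives electrons? Then, how high is the barrier, and where does the step finish? Both geometries and energies stem from the neural network potential OrbMol v2. The potential was fitted to ωB97M-V with def2-TZVPD. Geometries and energies both carry a correction from a small network trained on related steps at the potential's target DFT level.

Lengths come first. C6-C4 in the transition state, 2.17 Å, is longer than C3-C8, 2.02 Å.

A note for the bond orders and charges: GFN2-xTB provided both the charges and the Wiberg bond orders.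

For the new bonds, the computation finds C3-C8 with a bond order of 0.42 at the saddle point and C6-C4 with a bond order of 0.33. On the substrate side, the saddle point shows C3-C6 with a bond order of 1.36. Around the furan ring, the same structure has C8-C7 with a bond order of 1.28, C7-C9 with a bond order of 1.56 and C9-C4 with a bond order of 1.31.

Now the electrons. The furan has given up electron density at the saddle point, and the substrate has taken up electron density at the transition state.

On the product side, the computed structure shows C3-C8 measuring 1.56 Å at the path's end and C6-C4 measuring 1.57 Å at the end of the path.

Now the energies: gas-phase electronic energy is meant, measured from the complex of both partners.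

How high is the climb? The step comes out with a 28.2 kcal/mol barrier. The barrier starts from one arrangement and conformer of the partners, and a lower one is not ruled out.

And where does it finish? The computed answer is a -1.6 kcal/mol reaction energy between the minima at either end. The carbonyl group on the alkene lies under the diene (endo), and the other approach is not told here.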